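`COC(OC)/[C:7]([CH:5]=[CH2:4])=[CH:2]/[CH:6]=[C:1]=O`

As drawn, the one carbon substituent on the reacting atoms is a dimethoxymethyl group, which stands on C7 in `COC(OC)/[C:7]([CH:5]=[CH2:4])=[CH:2]/[CH:6]=[C:1]=O>>COC(OC)[C:7]1=[CH:5][CH2:4][C:1](=O)[CH:6]=[CH:2]1`. The open-chain reactant is `C=C/C(=C\C=C=O)C(OC)OC`, and the ring product is `COC(OC)C1=CCC(=O)C=C1`. The step drawn here, read from left to right, is a six-electron ring closure of a dienylketene to a cyclohexa-2,4-dienone.

Six carbons take part in the bond changes, and in the reactant they form a chain that runs C4, C5, C7, C2, C6, C1, with the ketene oxygen at the C1 end. C4 is a methylene end, doubly bonded to C5, and C5 bears one hydrogen. C7 is the branching point of the chain: it is bonded to C5, doubly bonded to C2, and bears the dimethoxymethyl group, whose central carbon holds two methoxy groups and one hydrogen. C2 and C6 each bear one hydrogen and are joined by a single bond. C6 is doubly bonded to C1, and C1, the ketene carbon, holds the oxygen by a double bond and bears no hydrogen.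

The two ends of this chain, C4 and C1, are the atoms that meet. C1-C4 forms, and it is the one new bond of the step. No bond breaks outright, and reactant and product are isomers. The other five bonds that change lie along the chain. C6-C2 rises to a double bond, and C7-C5 rises to a double bond. C1-C6 drops to a single bond, C2-C7 drops to a single bond, and C5-C4 drops to a single bond.

The product is a six-membered ring, with its atoms in the order C1, C6, C2, C7, C5, C4. C1 keeps its oxygen and is now a ketone carbon, bonded to C6 on one side and to C4 on the other. C4 keeps its two hydrogens and now stands in the ring between C1 and C5. The dimethoxymethyl group stays on C7, three ring bonds from C1 in either direction, and none of its own bonds stands among those that change.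

Counted from the minimum at the reactant end of the path, the energies are electronic, at B3LYP-D3(BJ)/def2-SVP in the gas phase; how far a bond has come is measured by the share made of its change in Wiberg bond order from end to end of the path. The barrier comes to 6.6 kcal/mol, the reaction energy to -28.4 kcal/mol. The saddle point in numbers: C1-C4 2.21 Å (bond order 0.28). There the forming bond has come 27% of its way; in its class, 94 steps computed alike, the median is 28% and eight of ten lie between 25% and 29%: this step lies inside that span. These steps split at their median reaction energy, -28.2 kcal/mol: the more downhill half has its saddle points at a median of 27%, the other half at 28%: within a point of each other: in this class the two halves do not part; this step is of the more downhill half. Over 87 classes computed alike the classes' saddle points lie at a median of 27% in the most downhill third of the classes, by their median reaction energies (-107.9 kcal/mol to -31.5 kcal/mol), of 39% in the middle third and of 51% in the third at the uphill end (-9.5 kcal/mol to +39.7 kcal/mol); this step's class, at -28.2 kcal/mol, stands in the middle third; for related steps textbooks know this direction, the more downhill the earlier the saddle point, as the Hammond postulate. In this step's class the bonds have come within 3 points of the class's median in eight of ten or more of the steps: so much to allow for on a next step of the class.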